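Let us put our reactant on the board, `C[CH:8](C)[S:7][S@@:5](c1ccco1)=[O:6]`. C8 carries two methyl groups and H8, and its remaining bond goes to S7. S7 is joined to S5, and S5 carries O6 as a doubly bonded oxygen, along with a furan ring attached through the ring carbon next to the ring oxygen. Walking along the chain from H8, we pass C8, S7 and S5 and arrive at O6.

The whole change as drawn is `C[CH:8](C)[S:7][S@@:5](c1ccco1)=[O:6]>>C[C:8](C)=[S:7].c1coc([S:5][OH:6])c1`. The step drawn here, read from left to right, is a syn elimination of a thiosulfinate over five centres, giving a thiocarbonyl compound and a sulfenic acid.

Let us read the bonds off the two sides. One bond forms and two break: H8-O6 forms, while H8-C8 and S7-S5 break. On the right-hand side, C8-S7 rises to a double bond and S5-O6 drops to a single bond. At the saddle point the reacting atoms form a ring of five atoms: H8, C8, S7, S5 and O6.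

The saddle point and the minima on both sides are optimised at B3LYP-D3(BJ)/def2-SVP, and every other level we write up is a single point on those geometries. How high is the saddle point above the reactant? What does each of the other levels give for the barrier and for the reaction energy? How large is each shift in the barrier against the geometry's own level?

The level is B3LYP-D3(BJ)/def2-SVP in the gas phase, the energies are given in electronic energy and a barrier is counted from the reactant at its lowest located minimum, unless something else is named. We start with the geometry's own level and write down a barrier of 16.7 kcal/mol at B3LYP-D3(BJ)/def2-SVP in the gas phase, in electronic energy, above the reactant at its lowest located minimum. Beside it goes a reaction energy of 6.9 kcal/mol at B3LYP-D3(BJ)/def2-SVP in the gas phase, in electronic energy, between the separate, relaxed molecules of the two sides.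

Next on the board is B3LYP/def2-SVP. For the barrier, this single point has a barrier of 15.7 kcal/mol at B3LYP/def2-SVP//B3LYP-D3(BJ)/def2-SVP in the gas phase, in electronic energy, above the reactant at its lowest located minimum. The two ends of the step are separated by a reaction energy of -1.4 kcal/mol at B3LYP/def2-SVP//B3LYP-D3(BJ)/def2-SVP in the gas phase, in electronic energy, between the separate, relaxed molecules of the two sides. Set against B3LYP-D3(BJ)/def2-SVP, B3LYP/def2-SVP//B3LYP-D3(BJ)/def2-SVP moves the barrier, counted from the reactant at its lowest located minimum, by 1.0 kcal/mol: the two values count as about the same; both barriers are in electronic energy in the gas phase.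

Now we turn to the other basis set on our list, with B3LYP-D3(BJ)/def2-TZVP. The calculation arrives at a barrier of 25.4 kcal/mol at B3LYP-D3(BJ)/def2-TZVP//B3LYP-D3(BJ)/def2-SVP in the gas phase, in electronic energy, above the reactant at its lowest located minimum. For the two ends of the step we note a reaction energy of 13.6 kcal/mol at B3LYP-D3(BJ)/def2-TZVP//B3LYP-D3(BJ)/def2-SVP in the gas phase, in electronic energy, between the separate, relaxed molecules of the two sides. Set against B3LYP-D3(BJ)/def2-SVP, B3LYP-D3(BJ)/def2-TZVP//B3LYP-D3(BJ)/def2-SVP raises the barrier, counted from the reactant at its lowest located minimum, by 8.7 kcal/mol; both barriers are in electronic energy in the gas phase.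

Two levels remain, and both use that basis set. We take PBE0-D3(BJ)/def2-TZVP and write a barrier of 26.1 kcal/mol at PBE0-D3(BJ)/def2-TZVP//B3LYP-D3(BJ)/def2-SVP in the gas phase, in electronic energy, above the reactant at its lowest located minimum. Under it we put a reaction energy of 17.0 kcal/mol at PBE0-D3(BJ)/def2-TZVP//B3LYP-D3(BJ)/def2-SVP in the gas phase, in electronic energy, between the separate, relaxed molecules of the two sides. Set against B3LYP-D3(BJ)/def2-SVP, PBE0-D3(BJ)/def2-TZVP//B3LYP-D3(BJ)/def2-SVP raises the barrier, counted from the reactant at its lowest located minimum, by 9.4 kcal/mol; both barriers are in electronic energy in the gas phase.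

That leaves the last line on our board. Its single point has a barrier of 27.9 kcal/mol at M06-2X/def2-TZVP//B3LYP-D3(BJ)/def2-SVP in the gas phase, in electronic energy, above the reactant at its lowest located minimum. The two ends of the step stand apart by a reaction energy of 10.9 kcal/mol at M06-2X/def2-TZVP//B3LYP-D3(BJ)/def2-SVP in the gas phase, in electronic energy, between the separate, relaxed molecules of the two sides. Set against B3LYP-D3(BJ)/def2-SVP, M06-2X/def2-TZVP//B3LYP-D3(BJ)/def2-SVP raises the barrier, counted from the reactant at its lowest located minimum, by 11.2 kcal/mol; both barriers are in electronic energy in the gas phase.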